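`FC(F)(F)c1ccc([N:6]=[N+:4]=[N-:3])cc1.c1coc([C:8]#[CH:7])n1`

On one side, the azide chain N6, N4, N3 is attached through N6 to a benzene ring, and a trifluoromethyl group stands para to that attachment. On the other, the alkyne has its hydrogen on C7, while C8 bears an oxazole ring through the ring carbon between oxygen and nitrogen.

What is drawn? The reaction reads `FC(F)(F)c1ccc([N:6]=[N+:4]=[N-:3])cc1.c1coc([C:8]#[CH:7])n1>>FC(F)(F)c1ccc(-[n:6]2[n:4][n:3][cH:7][c:8]2-c2ncco2)cc1`. The step drawn here, read from left to right, is a 1,3-dipolar cycloaddition of an azide to an alkyne.

Which bonds are new? N6-C8 forms and N3-C7 forms. The oxazole ring on C8 therefore ends up next to the aryl group on N6. The drawn product holds a new five-membered ring of three nitrogens and two carbons.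

How hard should the step be? The forecaster reasoned that the azide would have to bend and the alkyne would have to distort, and that this would make the step slow. It also expected a penalty from placing the oxazole ring beside the aryl-bearing nitrogen.

How much energy should the step release? The forecaster reasoned that the new bonds and the triazole ring would more than repay the lost pi bonds. It expected the same neighbouring rings to take something back in the product.

How high is the barrier? Unless something else is named, barriers are counted from the separated molecules and given in electronic energy, in the gas phase, at ωB97M-V/def2-TZVP//B3LYP-D3(BJ)/def2-SVP. Here the step has a barrier that comes to 18.3 kcal/mol above the separated molecules, in electronic energy at ωB97M-V/def2-TZVP//B3LYP-D3(BJ)/def2-SVP in the gas phase. The blind forecast of 25.0 kcal/mol for the barrier in electronic energy above the separated molecules at ωB97M-V/def2-TZVP//B3LYP-D3(BJ)/def2-SVP in the gas phase proved 6.7 kcal/mol too high.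

What do the other kinds of energy give? The zero-point correction comes next, with a barrier that comes to 18.7 kcal/mol above the separated molecules, in electronic energy with zero-point energy at ωB97M-V/def2-TZVP//B3LYP-D3(BJ)/def2-SVP in the gas phase. Enthalpy brings a barrier that comes to 18.5 kcal/mol above the separated molecules, in enthalpy at ωB97M-V/def2-TZVP//B3LYP-D3(BJ)/def2-SVP in the gas phase. The step in free energy has a barrier that comes to 31.2 kcal/mol above the separated molecules, in free energy (harmonic, 1 atm) at ωB97M-V/def2-TZVP//B3LYP-D3(BJ)/def2-SVP in the gas phase. The barrier, counted from the separated molecules, rises by 12.9 kcal/mol when free energy (harmonic, 1 atm) takes the place of electronic energy at B3LYP-D3(BJ)/def2-SVP in the gas phase.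

The treatment of low modes after Grimme gives each vibration an entropy between that of a harmonic oscillator and that of a free rotor, nearer the rotor the softer the vibration, while zero-point energy and enthalpy stay harmonic. This treatment yields a barrier that comes to 32.6 kcal/mol above the separated molecules, in free energy (low modes after Grimme, 1 atm) at ωB97M-V/def2-TZVP//B3LYP-D3(BJ)/def2-SVP in the gas phase. A change of standard state brings a barrier that comes to 29.3 kcal/mol above the separated molecules, in free energy (harmonic, 1 M) at ωB97M-V/def2-TZVP//B3LYP-D3(BJ)/def2-SVP in the gas phase. With the low modes after Grimme, that standard state gives a barrier that comes to 30.7 kcal/mol above the separated molecules, in free energy (low modes after Grimme, 1 M) at ωB97M-V/def2-TZVP//B3LYP-D3(BJ)/def2-SVP in the gas phase.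

From where is the climb counted? The two partners also form a complex, and this minimum serves as a second zero. From it the step has a barrier that comes to 25.4 kcal/mol above the complex of the two partners, in electronic energy at ωB97M-V/def2-TZVP//B3LYP-D3(BJ)/def2-SVP in the gas phase. The same complex, in free energy, gives a barrier that comes to 25.8 kcal/mol above the complex of the two partners, in free energy (low modes after Grimme, 1 M) at ωB97M-V/def2-TZVP//B3LYP-D3(BJ)/def2-SVP in the gas phase.

Where does the step lead? On the energy of the whole step, the blind forecast of -55.0 kcal/mol for the reaction energy in electronic energy between the separate, relaxed molecules of the two sides at ωB97M-V/def2-TZVP//B3LYP-D3(BJ)/def2-SVP in the gas phase proved 17.1 kcal/mol too high. The step has a reaction energy that comes to -72.1 kcal/mol between the separate, relaxed molecules of the two sides, in electronic energy at ωB97M-V/def2-TZVP//B3LYP-D3(BJ)/def2-SVP in the gas phase. The path has a reaction energy that comes to -64.3 kcal/mol between the minima at the two ends of the path, in electronic energy at ωB97M-V/def2-TZVP//B3LYP-D3(BJ)/def2-SVP in the gas phase. It also has a reaction energy that comes to -61.0 kcal/mol between the minima at the two ends of the path, in electronic energy at B3LYP-D3(BJ)/def2-SVP in the gas phase.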